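The question is how high the barrier of the step `C1N(CCN(C1)c1cc(n[c:3]([Cl:4])n1)C(C)(C)C)C.c1c[n-:7]nc1>>n1c(cc(n[c:3]1-[n:7]1nccc1)N1CCN(C)CC1)C(C)(C)C.[Cl-:4]` lies and how long C3-N7 and C3-Cl4 are at its transition state.

The forecaster thought that C3 was the natural site of attack because both ring nitrogens pulled electron density from it and could take up the incoming negative charge. The step is an attack by an anionic nucleophile on a halogen-bearing aromatic carbon. The substrate carries Cl4 on C3, with a ring nitrogen on each side of that carbon. A methylpiperazine ring is attached through nitrogen at one further ring carbon, and a tert-butyl group at another. The pyrazolide is a five-membered ring with two adjacent nitrogens, and N7 bears the formal negative charge. C3-N7 forms and C3-Cl4 breaks.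

The forecaster expected the piperazinyl nitrogen to push electron density into the ring and the tert-butyl group to add a weaker donation. Both should reduce the electrophilicity of C3. The forecaster reasoned that delocalisation of charge over two nitrogens and the ring would temper the nucleophilicity of the pyrazolide. The forecaster expected contacts between the two partners in the gas phase to be partly given up at the saddle point. The forecaster concluded that these factors would work against the reaction, and it guessed a barrier from them. It expected a clearly exothermic step because chloride was a much more stable anion than pyrazolide and the new bond to the ring should be strong. It guessed a length at the saddle point for each of C3-N7 and C3-Cl4.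

The neural network potential OrbMol v2 gave both energies and geometries. Gas-phase electronic energy is meant, measured from the two partners' complex. For this step the calculation finds a 23.3 kcal/mol barrier. The blind guess of 14.0 kcal/mol for the barrier lies 9.3 kcal/mol under the calculated value. A single arrangement and conformer of the partners was followed, and a lower one is not ruled out.

The two changing bonds are next. Bond orders (Wiberg) and charges are from GFN2-xTB. The saddle point shows a C3-N7 bond order of 0.39 at the saddle and a C3-Cl4 bond order of 0.89. For the new bond, the computed structure has C3-N7 measuring 1.98 Å at the transition state, set beside C3-N7 at 1.41 Å at the end of the path. The blind forecast of 1.85 Å for C3-N7 at the saddle point is 0.13 Å shorter than the calculated value. For the bond that breaks, the reactant shows C3-Cl4 at 1.76 Å at the path's start and the saddle point a C3-Cl4 distance of 1.79 Å at the saddle point. The guess of 2.05 Å for C3-Cl4 is 0.26 Å longer than the calculated value. The potential aims to copy ωB97M-V with def2-TZVPD. A correction fitted to DFT on steps of this kind lowered the energy of the saddle point by three tenths of a kcal/mol.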